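The reactant `CC(=O)c1ccc([C@@H:6]2[CH:1]=[CH:3][CH2:8][S:5]2(=O)=O)cc1` is built on a five-membered ring that holds one sulfur atom and one carbon-carbon double bond. S5 bears two oxygens and is bonded to two ring carbons, C6 and C8. C6 carries one hydrogen and a para-acetylphenyl group, while C8 is a methylene carbon with two hydrogens and no other substituent. The double bond lies between C1 and C3, with C1 attached to C6 and C3 attached to C8. The products are the diene `[CH2:8]=[CH:3]/[CH:1]=[CH:6]\c1ccc(C(C)=O)cc1` and sulfur dioxide `O=[S:5]=O`. Two bonds break, C6-S5 and C8-S5. C6-C1 and C3-C8 rise to double bonds, and C1-C3 drops to a single bond. No new connection between atoms appears, and the chain C6, C1, C3, C8 remains linked from reactant to product.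

The forecaster reasoned that a strong pair of carbon-sulfur bonds must loosen before conjugation in the diene pays back, and that the aryl group should still ease the climb. A developing radical or partial charge at C6 should spread into the aryl ring and on into the carbonyl group, and C8, with only hydrogens, could not share that help. The forecaster expected C6-S5 to stretch first, with C8-S5 expected to complete its rupture on the far side of the saddle point. A modestly uphill change dominated by bond breaking should place the transition state centrally on the path, with the ring partly opened and the diene partly formed. A single saddle point with no intermediate was expected, since C8-S5 would have no reason to pause once C6-S5 had gone.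

The path itself now comes into view, and what follows is electronic energy at B3LYP-D3(BJ)/def2-SVP in the gas phase wherever nothing else is named, with each barrier counted from the minimum at the reactant end of the path. For the changing bonds, the bond orders are of Wiberg's kind, in the IAO basis. The ring bonds to sulfur, C6-S5 and C8-S5, are the place to look. At 3% of the stretch of the path in which the bonds change the electronic energy at B3LYP-D3(BJ)/def2-SVP in the gas phase is 4.2 kcal/mol above the minimum at the reactant end of the path, with C6-S5 at 1.99 Å (bond order 0.62), C8-S5 at 1.85 Å (0.73).

Where on the path does the transition state lie? The transition state comes at 51% of the stretch of the path in which the bonds change. The blind forecast that the transition state would be central holds: judged by how far the bond changes have come, the transition state is central.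

How high is the saddle point? The climb comes out as an 18.5 kcal/mol barrier in electronic energy above the minimum at the reactant end of the path at B3LYP-D3(BJ)/def2-SVP in the gas phase. Beside it stands a 33.8 kcal/mol barrier in electronic energy above the minimum at the reactant end of the path at ωB97M-V/def2-TZVP//B3LYP-D3(BJ)/def2-SVP in the gas phase. On the height of the climb, the blind forecast of 31.0 kcal/mol for the barrier in electronic energy above the minimum at the reactant end of the path at B3LYP-D3(BJ)/def2-SVP in the gas phase was 12.5 kcal/mol too high.

Do the two carbon-sulfur bonds change together or one after the other? C6-S5 is half changed at 39% of the stretch of the path in which the bonds change, and C8-S5 is half changed at 52% of that stretch. The blind forecast that C6-S5 would change before C8-S5 along the path has the numbers leaning its way: they put C6-S5 ahead, though not by enough on every measure for a firm call.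

The same two bonds are again the place to look toward the product end of the stretch. At 98% of the stretch of the path in which the bonds change the electronic energy at B3LYP-D3(BJ)/def2-SVP in the gas phase is 8.3 kcal/mol above the minimum at the reactant end of the path, with C6-S5 at 2.88 Å (bond order 0.04), C8-S5 at 2.78 Å (0.07).

The profile as a whole remains. The blind forecast that the path would run in one stage holds: the path runs in one stage.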